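`C/[N:8]=[C:4](\C)[CH-:7][N+:5]#[C:1]c1ccccc1`

Look at the groups, you have them all in the drawing. A methyl group sits on N8 and a second methyl group on C4; C7 carries one hydrogen and a formal negative charge; N5 carries a formal positive charge and no substituent; a phenyl group sits on C1. Here is the reaction as drawn: `C/[N:8]=[C:4](\C)[CH-:7][N+:5]#[C:1]c1ccccc1>>C[n:8]1[c:4](C)[cH:7][n:5][c:1]1-c1ccccc1`. As drawn, from left to right, this step is a ring closure of a C-imidoyl nitrile ylide to an imidazole.

What is linked to what in the open chain? Read it from one end: N8, C4, C7, N5, C1. N8 and C4 share a double bond, C4 and C7 a single bond, C7 and N5 a single bond, and N5 and C1 a triple bond. The two ends of this chain of five atoms are N8 and C1.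

Which bond is new? Just one: C1-N8 forms, and it joins those two ends. No bond breaks and no group leaves, so reactant and product are isomers. What happens to the bonds already there? Write the product with localised double bonds. Then C4-N8 drops to a single bond, C7-C4 rises to a double bond, and C1-N5 goes from triple to double. And the formal charges? The negative charge on C7 and the positive charge on N5 are both gone, and the product is drawn neutral.

The new thing in the product is the five-membered ring. N8 now has three bonded neighbours, C1 stands between two ring nitrogens and keeps its phenyl group, and N5 stands in the ring with no substituent.

The geometries come from B3LYP-D3(BJ)/def2-SVP; the barriers, electronic energies in the gas phase, count from the reactant at its lowest located minimum. Between M06-2X/def2-TZVP and ωB97M-V/def2-TZVP this step's barrier moves by +0.9 kcal/mol: from 2.0 kcal/mol to 2.9 kcal/mol. The class's own record, 40 steps computed alike: a median move of -1.4 kcal/mol, eight of ten from -1.9 kcal/mol to +1.0 kcal/mol: this step lies inside that span. For a next step of this class computed alike: add the class's median to the barrier at M06-2X/def2-TZVP and allow for 2.4 kcal/mol: in eight of ten or more of these steps the sum lay that near the barrier at ωB97M-V/def2-TZVP. For this step too the sum came within the allowance: 0.6 kcal/mol, 2.3 kcal/mol from its barrier at ωB97M-V/def2-TZVP; without the median added the miss is 0.9 kcal/mol; this step is one of the 40 steps counted.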